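How do these two molecules end up in one ring, and how high is the climb on the way?

Let us begin at the reactant end of the path and simply read the two partners as they are drawn. The reaction, with labels on the reacting atoms, is `c1ccc([C:4]#[N+:8][CH2-:6])cc1.FC(F)(F)[C:5]#[N:2]>>FC(F)(F)[C:5]1=[N:2][CH2:6][N:8]=[C:4]1c1ccccc1`. As drawn, from left to right, this step is a 1,3-dipolar cycloaddition of a nitrile ylide to a nitrile.

Take the left partner, `c1ccc([C:4]#[N+:8][CH2-:6])cc1`. Its reacting atoms form a chain of three: C4 carries the phenyl ring and is triple-bonded to N8, N8 bears a formal positive charge, and N8 is joined to C6, a methylene end with a formal negative charge. The other partner is `FC(F)(F)[C:5]#[N:2]`: C5 carries the trifluoromethyl group and is triple-bonded to N2.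

Now read the right-hand side, `FC(F)(F)[C:5]1=[N:2][CH2:6][N:8]=[C:4]1c1ccccc1`. Walk round its ring and you meet C5, N2, C6, N8 and C4, and then C5 again. The molecule on the right holds a five-membered ring. That walk tells you what must happen: two bonds form, C4-C5 and C6-N2. Each of them joins an end of one partner to an end of the other. The phenyl ring stays on C4, and the trifluoromethyl group stays on C5. C5-N2 and C4-N8 are each drawn triple on the left and double on the right.

A drawing stops there, and for the rest we turn to the calculation. What follows is electronic energy at B3LYP-D3(BJ)/def2-SVP in the gas phase wherever nothing else is named, with each barrier counted from the complex of the two partners. Bond orders are Wiberg bond orders in the IAO basis.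

Look now at the pairs C4-C5 and C6-N2. 25% into the stretch of the path in which the bonds change, the electronic energy at B3LYP-D3(BJ)/def2-SVP in the gas phase stands at 2.1 kcal/mol above the complex of the two partners; C4-C5 is 2.30 Å long (bond order 0.23), C6-N2 is 2.58 Å long (0.14).

Where does the transition state lie? The transition state comes at 29% of the stretch of the path in which the bonds change.

How high does it stand? The calculation gives a 2.1 kcal/mol barrier in electronic energy above the complex of the two partners at B3LYP-D3(BJ)/def2-SVP in the gas phase. Right beside it stands a 3.4 kcal/mol barrier in electronic energy above the complex of the two partners at ωB97M-V/def2-TZVP//B3LYP-D3(BJ)/def2-SVP in the gas phase.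

How far have the bond changes come there? Judged by how far the bond changes have come at the transition state, 18% on average (under 40% early, over 60% late), the transition state is early; the per cent of the stretch says where it lies on the way, which is another measure. Along the path the bonds change in one stage.

Now return to C4-C5 and to C6-N2, the two new bonds of the ring. 96% into the stretch of the path in which the bonds change, the electronic energy at B3LYP-D3(BJ)/def2-SVP in the gas phase stands at 49.8 kcal/mol below the complex of the two partners; C4-C5 is 1.62 Å long (bond order 0.95), C6-N2 is 1.54 Å long (0.95). At 96% of that stretch the path is not yet at its end: the energy there lies 13.0 kcal/mol above the minimum at the product end of the path. The calculation puts the whole step at a -62.8 kcal/mol reaction energy in electronic energy between the minima at the two ends of the path at B3LYP-D3(BJ)/def2-SVP in the gas phase.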